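The bonds to be made in `COc1ccc([C:2]#[N+:7][N-:5]C)cc1.OC[C:3]#[CH:6]>>COc1ccc(-[c:2]2[n:7][n:5](C)[c:3](CO)[cH:6]2)cc1` are C2-C6 and N5-C3, and no pair of atoms bonded on the left comes apart on the right. The step drawn here, read from left to right, is a 1,3-dipolar cycloaddition of a nitrile imine to an alkyne.

What does each partner bring to these bonds? The nitrile imine is `C[N-:5][N+:7]#[C:2]c1ccc(OC)cc1`, a chain of C2, N7 and N5. C2 carries a para-methoxyphenyl ring and is drawn triple-bonded to N7, which has the positive formal charge. N5 has the negative formal charge and carries a methyl group. The alkyne is `[CH:6]#[C:3]CO`. Its terminal carbon, C6, bears a hydrogen, and its inner carbon, C3, bears a hydroxymethyl group.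

Which end of the alkyne meets which end of the chain? As drawn, the hydrogen-bearing carbon joins the carbon with the para-methoxyphenyl ring, and the carbon with the hydroxymethyl group joins the methylated nitrogen.

What is new in `COc1ccc(-[c:2]2[cH:6][c:3](CO)[n:5](C)[n:7]2)cc1`? It has a five-membered pyrazole ring of C2, N7, N5, C3 and C6, in which C2-N7 and C6-C3, each drawn triple on the left, are ring bonds. C2 bears the para-methoxyphenyl ring, C6 its hydrogen, and the methyl group on N5 stands beside the hydroxymethyl group on C3. N7 bears no substituent, and the drawing of the product carries no formal charges.

How high is the barrier to this ring closure, and how does it depend on the calculation?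

The geometries come from B3LYP-D3(BJ)/def2-SVP; the barriers, electronic energies in the gas phase, count from the complex of the two partners. This step's barrier is 9.9 kcal/mol at B3LYP-D3(BJ)/def2-SVP and 11.4 kcal/mol at B3LYP-D3(BJ)/def2-TZVP: it moves by +1.5 kcal/mol. The 121 steps of its class computed alike show +0.8 kcal/mol in the median for that change, eight of ten between 0.0 kcal/mol and +1.2 kcal/mol: this step lies over the upper end of that span. For a next step computed alike expect the barrier at B3LYP-D3(BJ)/def2-TZVP within 0.8 kcal/mol of its barrier at B3LYP-D3(BJ)/def2-SVP plus the class's median: for eight of ten or more of the counted steps the allowance was enough. On this step itself the barrier at B3LYP-D3(BJ)/def2-SVP lies 1.5 kcal/mol from the one at B3LYP-D3(BJ)/def2-TZVP; the median added brings it to 10.7 kcal/mol, 0.7 kcal/mol away: within the allowance; the allowance is the longer of the span's two sides from the median, so a step beyond the end nearer the median can still lie within the allowance. This step is itself among the 121 steps counted.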